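The forecaster could see the two drawn structures, the list of bonds that change, and the method that was to be applied; it could see no energy, no distance and no bond order. The reactant is `C[C:2]1([N:8]=[C:6]=O)[CH2:1][CH:3]1[NH2:7]`, a three-membered ring of C1, C2 and C3. C2 carries a methyl group and the isocyanate group, attached through N8; C3 carries the amino nitrogen N7. The product is `C/[C:2](=[N:8]/[C:6](=O)[NH2:7])[CH:3]=[CH2:1]`, an open chain. Set side by side, the two drawings show that C2-C1 breaks, N7-C3 breaks and C6-N7 forms. The reacting atoms C1, C2, N8, C6, N7 and C3 make up a ring of six atoms at the transition state.

The forecaster reasoned that the lone pair on N7 would attack C6 while the amino group lets go of C3. It pictured the electrons shifting around one closed loop of six atoms. The forecaster argued that opening the small ring should help the barrier, and it thought the isocyanate carbon would readily accept a nitrogen nucleophile. The forecaster judged that the conjugated product would be well stabilised. Against this, the forecaster reasoned that two sigma bonds would have to break while only one forms. It thought the cyclic arrangement would be awkward, because the migrating nitrogen would have to swing toward C6 with the ring still largely intact. From this balance the forecaster concluded that the barrier would be considerable without being prohibitive. It expected C2-C1 to be clearly stretched and C6-N7 to be still fairly long. The transition state should then stand between the two sides, neither early nor late.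

The geometry comes before the energies. The saddle point shows 2.29 Å for C2-C1 and 1.64 Å for N7-C3 and 1.61 Å for C6-N7 at the transition state. On what these distances mean electronically, the bond orders are of Wiberg's kind, in the IAO basis and the charges are IAO charges, at B3LYP-D3(BJ)/def2-SVP on the data set's geometries. The calculation gives C2-C1 with a bond order of 0.30 at the transition state, N7-C3 with a bond order of 0.71 and C6-N7 with a bond order of 0.74. On how far each has come: C2-C1 has made 69% of its change in bond order, and C6-N7 has made 64% of its change in bond order. The second breaking bond is described separately: N7-C3 has made 32% of its change in bond order. On the two breaking bonds: at the transition state, N7-C3 is less advanced than C2-C1. On the amino group's two bonds: at the transition state, N7-C3 is less advanced than C6-N7. As a single figure, on average the three forming and breaking bonds stand at 55% of their change in bond order at the transition state. The charges at the two ends of the broken ring bond are given as C1 with a charge of -0.55 e and C2 with a charge of 0.20 e.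

The question of height remains, and a convention is needed for it: what follows is electronic energy at B3LYP-D3/TZVP in the gas phase wherever nothing else is named, with each barrier counted from the reactant as the data set optimised it on its own. The RGD1 data set gives the energies, at B3LYP-D3/TZVP; ours, on the set's geometries, are the bond orders and charges, at B3LYP-D3(BJ)/def2-SVP; the set assigned the saddle point to this reaction with a trained classifier, and it reports no path followed from it at a DFT level. The data set lists this step in the opposite direction: the side told here as the reactant is the one that it lists as the product, and the barrier told here is counted from the data set's own energies of the saddle point and of that side. The calculation gives a 43.2 kcal/mol barrier in electronic energy at B3LYP-D3/TZVP in the gas phase (above the reactant as the data set optimised it on its own). Between the two sides it gives a -17.1 kcal/mol reaction energy in electronic energy at B3LYP-D3/TZVP in the gas phase (between the molecules of the two sides, each as the data set optimised it on its own). For the back reaction it gives a reverse barrier of 60.3 kcal/mol in electronic energy at B3LYP-D3/TZVP in the gas phase (above the product as the data set optimised it on its own).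

The verdicts can now be taken item by item. On the barrier: the blind forecast of 38.0 kcal/mol for the barrier in electronic energy at B3LYP-D3/TZVP in the gas phase (above the reactant as the data set optimised it on its own) was 5.2 kcal/mol too low. On the breaking ring bond: the blind forecast of 2.05 Å for C2-C1 at the transition state was 0.24 Å too short. On the forming bond: the forecast of 1.95 Å for C6-N7 was 0.34 Å too long. On the position of the saddle point: the blind forecast that the transition state would be central holds: the saddle point is central.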